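Let us start with what the drawing tells us. On the board we have `N#Cc1cccc([N:3]=[N+:1]=[N-:4])c1.CO/[CH:2]=[CH:9]/C>>CO[C@H:2]1[N:3](c2cccc(C#N)c2)[N:1]=[N:4][C@@H:9]1C`. On the left, the chain of three nitrogens hangs from the aryl ring through N3, and that ring carries a cyano group meta to it. N1 is the central nitrogen with the formal plus charge, and N4 is the terminal one with the formal minus charge. On the alkene, C2 bears the methoxy group and C9 bears the methyl group, and each of these two carbons keeps one hydrogen.

Now read across the arrow. N3 is bonded to C2 and N4 to C9, so the new bonds N3-C2 and N4-C9 close a ring of five atoms: C2, N3, N1, N4 and C9. C2-C9 drops to a single bond, and N3-N1 drops to a single bond as well. The aryl group stays on N3, now a ring atom, and the methoxy and methyl groups stay on their carbons, which are neighbours in the new ring. The cyano group stays untouched in the drawing.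

The step drawn here, read from left to right, is a 1,3-dipolar cycloaddition of an azide to an alkene.

The saddle point and the minima on both sides were optimised at B3LYP-D3(BJ)/def2-SVP, and every other level on our board is a single point on those geometries. How high is the barrier on these structures? What separates the two sides of the arrow? And how far do those numbers differ from level to level?

Here the level is B3LYP-D3(BJ)/def2-SVP in the gas phase, energies are told in electronic energy and a barrier is measured from the separated molecules, save where something else is named. On that footing the calculation arrives at an 11.1 kcal/mol barrier above the separated molecules, in electronic energy at B3LYP-D3(BJ)/def2-SVP in the gas phase. The two sides of the arrow are separated by a -31.0 kcal/mol reaction energy between the separate, relaxed molecules of the two sides, in electronic energy at B3LYP-D3(BJ)/def2-SVP in the gas phase.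

We leave every structure as it stands and take up the next name on the board. The saddle point now carries a 14.4 kcal/mol barrier above the separated molecules, in electronic energy at PBE0-D3(BJ)/def2-TZVP//B3LYP-D3(BJ)/def2-SVP in the gas phase. For the two sides of the arrow we find a -33.4 kcal/mol reaction energy between the separate, relaxed molecules of the two sides, in electronic energy at PBE0-D3(BJ)/def2-TZVP//B3LYP-D3(BJ)/def2-SVP in the gas phase. From B3LYP-D3(BJ)/def2-SVP to PBE0-D3(BJ)/def2-TZVP//B3LYP-D3(BJ)/def2-SVP the barrier, counted from the separated molecules, rises by 3.3 kcal/mol; both barriers are in electronic energy in the gas phase.

The board holds one further name, again on those same structures. Here the saddle point carries a 16.4 kcal/mol barrier above the separated molecules, in electronic energy at ωB97X-D/6-311+G(d,p)//B3LYP-D3(BJ)/def2-SVP in the gas phase. The two sides of the arrow come out with a -35.5 kcal/mol reaction energy between the separate, relaxed molecules of the two sides, in electronic energy at ωB97X-D/6-311+G(d,p)//B3LYP-D3(BJ)/def2-SVP in the gas phase. From B3LYP-D3(BJ)/def2-SVP to ωB97X-D/6-311+G(d,p)//B3LYP-D3(BJ)/def2-SVP the barrier, counted from the separated molecules, rises by 5.3 kcal/mol; both barriers are in electronic energy in the gas phase.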